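The reaction as drawn is `c1coc(-c2ccc[c:1]([N+:4]#[C-:6])c2)c1>>c1coc(-c2ccc[c:1]([C:6]#[N:4])c2)c1`, and what sits at its reacting atoms can be read from the structures: C1 is a carbon of a benzene ring, and its two ring neighbours each bear a hydrogen. As drawn, from left to right, this step is a rearrangement of an isocyanide to a nitrile. The reactant is a benzene ring with two substituents, a furan ring and an isocyano group. The furan ring is five-membered, holds one oxygen and is joined to the benzene ring through the carbon next to that oxygen. One ring carbon bearing a hydrogen separates the two substituted carbons of the benzene ring. In the isocyano group, N4 is bound to C1 and carries a formal positive charge, while C6 is the terminal atom and carries a formal negative charge. The product is a nitrile in which a cyano group stands at C1, with C6 as its inner atom and N4 as its terminal atom, and neither atom carries a formal charge. On the product side C1-C6 is the new bond. C1-N4 is lost. Electronic energies in the gas phase are used throughout; a reaction energy is the difference between the reactant and the product, each at its lowest located minimum; one set of geometries, optimised at B3LYP-D3(BJ)/def2-SVP, serves both levels. This step's reaction energy reads -19.2 kcal/mol at B3LYP-D3(BJ)/def2-SVP and -19.7 kcal/mol at ωB97M-V/def2-TZVP: the reaction energy shifts by -0.5 kcal/mol. Within the class, over 192 counted steps, shifts run from -0.6 kcal/mol to -0.3 kcal/mol in eight cases of ten, with a median of -0.5 kcal/mol; this step, one of those counted, lies inside that span. Given a further step of the class, its reaction energy at B3LYP-D3(BJ)/def2-SVP less 0.5 kcal/mol stands for the one at ωB97M-V/def2-TZVP; the margin is 0.2 kcal/mol (how far the span above reaches from its median); the margin tells how well the one level can stand in for the other in this class, not how accurate either is. Worked on this step, -19.2 kcal/mol less 0.5 kcal/mol makes -19.7 kcal/mol: the value at ωB97M-V/def2-TZVP, to the tenth.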